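`CS(=O)(=O)[C:9]([CH:6]=[CH2:1])=[CH2:3].O=C[CH:2]=[CH2:8]>>CS(=O)(=O)[C:9]1=[CH:6][CH2:1][CH2:8][C@@H:2](C=O)[CH2:3]1`

`CC[C:9]([CH:6]=[CH2:1])=[CH2:3].O=C[CH:2]=[CH2:8]>>CC[C:9]1=[CH:6][CH2:1][CH2:8][C@@H:2](C=O)[CH2:3]1`

The two reactions shown share their class: either one, taken from left to right as drawn, is a Diels-Alder reaction.

The single change between the two structures is the group on C9: a methylsulfonyl group in the methylsulfonyl member, an ethyl group in the ethyl member. The left-hand side of each member holds two molecules. One is a diene with the carbon chain C1, C6, C9, C3 and double bonds at C1-C6 and C9-C3. The other is an aldehyde with a double bond at C8-C2 and its formyl group on C2. The right-hand side of each member holds one molecule, with a ring of six carbons running C9, C6, C1, C8, C2, C3.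

In both members, the right-hand side has two bonds that the left-hand side has not: C1-C8 and C3-C2 form and close the ring. C1-C6, C9-C3 and C8-C2 each drop to a single bond, and C6-C9 rises to a double bond. No pair of bonded atoms on the left is parted on the right.

The changed group stands on C9 on both sides. C9 is an atom of the two bonds C6-C9 and C9-C3, and neither new bond ends on it. It stands next to C3, one end of the new bond C3-C2.

Reaction energies are ranked with their signs, the more negative being the lower, and not ranked at 1.0 kcal/mol or less apart; the reaction energies compared are electronic ones, for the gas phase; the structures of reactants and products were optimised once, at B3LYP-D3(BJ)/def2-SVP, and both levels use them; for both members the reaction energy is taken between the separate, relaxed molecules of the two sides, right-hand side less left-hand side.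

At M06-2X/def2-TZVP the reaction energy of the methylsulfonyl member is -48.7 kcal/mol and that of the ethyl member -44.1 kcal/mol; the methylsulfonyl member's reaction energy is the lower of the two, by 4.6 kcal/mol.

At ωB97M-V/def2-TZVP the methylsulfonyl member shows a reaction energy of -50.5 kcal/mol, the ethyl member one of -46.0 kcal/mol: a difference of 4.5 kcal/mol, and the methylsulfonyl member lies lower.

The ethyl member's reaction energy less the methylsulfonyl member's equals the energy of an exchange on paper, in which the ethyl member's reaction runs forwards and the methylsulfonyl member's backwards.

The step from M06-2X/def2-TZVP to ωB97M-V/def2-TZVP changes the reaction energy of the methylsulfonyl member by -1.8 kcal/mol and that of the ethyl member by -1.9 kcal/mol: the difference goes from +4.6 kcal/mol to +4.5 kcal/mol, a change of 0.1 kcal/mol.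

The count for this class covers 3,579 pairs built from 3,823 reactions: the median shift of a reaction energy is 2.6 kcal/mol in size, the median change of a difference 0.2 kcal/mol; eight in ten differences change by 0.4 kcal/mol or less; of 2,149 pairs with a lower member at M06-2X/def2-TZVP, that member is still the lower at ωB97M-V/def2-TZVP in 2,058, the other one in none, and the call is too close in 91; this pair is part of that count.

On a further pair from this class, take the difference as it stands at M06-2X/def2-TZVP and use that value at ωB97M-V/def2-TZVP: eight pairs out of ten stay within 0.4 kcal/mol; the ranking is kept in 2,058 of 2,149 ranked pairs; for a single reaction energy the median shift is 2.6 kcal/mol, two times the difference's 0.2 kcal/mol or more; the counts compare one setting with the other and give no verdict on either level.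

The rule, applied to this pair, misses by 0.1 kcal/mol, within the 0.4 kcal/mol allowed; and the methylsulfonyl member keeps the lower reaction energy from M06-2X/def2-TZVP to ωB97M-V/def2-TZVP.

How often such an estimate holds was counted on some computed cases of the class; for further cases it may hold less often.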